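At the saddle point of `CC(C[CH:9](C)C)[C:6](=O)[OH:2]>>CC1C[C:9](C)(C)[C:6]1=O.[OH2:2]`, the reacting atoms C9, C6, O2 and H9 form a ring of four atoms. A carbon-carbon bond forms, a hydrogen-oxygen bond forms, a carbon-hydrogen bond breaks and a carbon-oxygen bond breaks: this pattern the step shares with the other members of its class, steps that start from one molecule, all from two public data sets, all recomputed at one level. In the steps of one class the same bonds change and the same ones share an atom; the members have at most 10 non-hydrogen atoms. The reactant `C[CH:9](C)CC(C)[C:6](=O)[OH:2]` is a branched carboxylic acid with a main chain of five carbons. Its carboxyl carbon, C6, carries the carbonyl oxygen and the hydroxyl oxygen O2, which bears one hydrogen of its own. C6 is joined to a methine carbon that carries a methyl group. A methylene carbon links this methine carbon to C9, a tertiary carbon that bears two methyl groups and the hydrogen H9. The new bond C9-C6 forms between the carboxyl carbon and this tertiary carbon, and C9-H9 breaks at the tertiary carbon. C6-O2 breaks, which takes the hydroxyl group off the carboxyl carbon, and O2-H9 forms between that oxygen and the hydrogen taken from C9. New in the product `CC1C[C:9](C)(C)[C:6]1=O`, a cyclobutanone, is a ring of four carbons closed by C9-C6: C9 now bears two methyl groups and no hydrogen, and C6 bears the carbonyl oxygen and two ring carbons. O2 departs with H9 as water, `O`. One level throughout, B3LYP-D3(BJ)/def2-SVP, gas phase, geometries and harmonic frequencies included; in this class one molecule passes through the saddle point; each barrier is taken from the minimum at the reactant end of the path. The zero-point energy is the vibrational energy left at absolute zero; the saddle point's share less the starting point's is added to the electronic barrier. For this step the calculation gives 87.4 kcal/mol in electronic energy and 81.8 kcal/mol with zero-point energy: its correction is -5.6 kcal/mol. 34 steps of the class are counted: their median correction is -5.5 kcal/mol, and four of five run from -6.7 kcal/mol to -3.9 kcal/mol; this step's correction lies inside that range. For a further step of the class: its electronic barrier less 5.5 kcal/mol, margin 1.6 kcal/mol: enough in at least four of five counted steps. Here: 87.4 kcal/mol less 5.5 kcal/mol leaves 81.9 kcal/mol, against 81.8 kcal/mol computed: 0.1 kcal/mol apart, inside the margin.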